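How high is the barrier of the step `CC(C)S(=O)(=O)[N:4]=[S@:7](C)[CH2:8][CH3:3]>>[CH2:3]=[CH2:8].CC(C)S(=O)(=O)[NH:4][S:7]C`, and what does the word barrier stand for when one saddle point can be quoted as several numbers?

Start with the groups. S7 carries a methyl group, the two-carbon chain through C8, and N4. N4 carries a sulfonyl group with an isopropyl group on its sulfur. C8 is the methylene on S7, and C3 next to it is the methyl end that bears H3. Three drawn bonds change: H3-N4 forms, H3-C3 breaks and C8-S7 breaks, while C3-C8 rises to a double bond and N4-S7 drops to a single bond.

The step drawn here, read from left to right, is a syn elimination of a sulfilimine over five centres, the nitrogen taking the beta hydrogen, giving an alkene and a sulfenamide.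

The forecaster reasoned that the sulfonyl group makes N4 a weaker base, which should push the barrier up. The forecaster thought the C8-S7 bond weak and easily stretched. It also reasoned that a neutral sulfenamide should stabilise the departing sulfur end. C3 should offer no help, having no activating substituent. The forecaster weighed these effects and expected a barrier somewhat below that of a simple sulfoxide elimination. For the reaction energy, the forecaster set the two sigma bonds lost against the new carbon-carbon pi bond and the new bond from nitrogen to hydrogen. The forecaster concluded that this balance should not quite pay for itself, so the electronic reaction energy should be uphill.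

One convention comes first: unless something else is named, an energy here is an electronic energy at ωB97M-V/def2-TZVP on geometries from B3LYP-D3(BJ)/def2-SVP in the gas phase and a barrier is counted from the reactant at its lowest located minimum. On that footing, the calculation finds a 34.3 kcal/mol barrier at ωB97M-V/def2-TZVP//B3LYP-D3(BJ)/def2-SVP in the gas phase, in electronic energy, above the reactant at its lowest located minimum. The blind forecast of 27.0 kcal/mol for the barrier in electronic energy above the reactant at its lowest located minimum at ωB97M-V/def2-TZVP//B3LYP-D3(BJ)/def2-SVP in the gas phase proved 7.3 kcal/mol too low.

This is the bare electronic figure, and the other kinds of energy start from it. Zero-point energy is the vibrational energy that a molecule keeps even in its lowest vibrational state. With that term included, the step has a 30.6 kcal/mol barrier at ωB97M-V/def2-TZVP//B3LYP-D3(BJ)/def2-SVP in the gas phase, in electronic energy with zero-point energy, above the reactant at its lowest located minimum. For comparison, at B3LYP-D3(BJ)/def2-SVP in the gas phase, electronic energy with zero-point energy in place of electronic energy lowers the barrier, counted from the reactant at its lowest located minimum, by 3.7 kcal/mol. Enthalpy is the next kind, and here the step shows a 30.5 kcal/mol barrier at ωB97M-V/def2-TZVP//B3LYP-D3(BJ)/def2-SVP in the gas phase, in enthalpy, above the reactant at its lowest located minimum. Free energy comes after it, with a 30.4 kcal/mol barrier at ωB97M-V/def2-TZVP//B3LYP-D3(BJ)/def2-SVP in the gas phase, in free energy (harmonic, 1 atm), above the reactant at its lowest located minimum. The matching shift is also on hand: at B3LYP-D3(BJ)/def2-SVP in the gas phase, free energy (harmonic, 1 atm) in place of electronic energy lowers the barrier, counted from the reactant at its lowest located minimum, by 3.9 kcal/mol. The treatment of the low modes is the next choice, and it gives a 30.6 kcal/mol barrier at ωB97M-V/def2-TZVP//B3LYP-D3(BJ)/def2-SVP in the gas phase, in free energy (low modes after Grimme, 1 atm), above the reactant at its lowest located minimum. The standard state is the final choice. Here the step has a 30.4 kcal/mol barrier at ωB97M-V/def2-TZVP//B3LYP-D3(BJ)/def2-SVP in the gas phase, in free energy (harmonic, 1 M), above the reactant at its lowest located minimum. Its counterpart is a 30.6 kcal/mol barrier at ωB97M-V/def2-TZVP//B3LYP-D3(BJ)/def2-SVP in the gas phase, in free energy (low modes after Grimme, 1 M), above the reactant at its lowest located minimum.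

What remains is where the step leads. The step closes with a 1.6 kcal/mol reaction energy at ωB97M-V/def2-TZVP//B3LYP-D3(BJ)/def2-SVP in the gas phase, in electronic energy, between the minima at the two ends of the path. Beside it stands a -3.2 kcal/mol reaction energy at B3LYP-D3(BJ)/def2-SVP in the gas phase, in electronic energy, between the minima at the two ends of the path. Then comes a 5.4 kcal/mol reaction energy at ωB97M-V/def2-TZVP//B3LYP-D3(BJ)/def2-SVP in the gas phase, in electronic energy, between the separate, relaxed molecules of the two sides. The blind forecast of 8.0 kcal/mol for the reaction energy in electronic energy between the separate, relaxed molecules of the two sides at ωB97M-V/def2-TZVP//B3LYP-D3(BJ)/def2-SVP in the gas phase proved 2.6 kcal/mol too high.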